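In `CC(C)(C)[C:9]([O:3][CH2:7][CH:4]=[CH2:1])=[CH2:5]` the oxygen O3 links two carbon chains. On one side it is bonded to C9, which carries a tert-butyl group and is doubly bonded to the terminal methylene C5. On the other side it is bonded to the methylene C7, which is followed by C4 and the terminal methylene C1 of an allyl group. The tert-butyl group stands on C9 alone; C5, C1, C4 and C7 carry only hydrogen besides their neighbours in the chain. Six atoms thus lie in a row from C5 through C9, O3, C7 and C4 to C1, with a double bond at each end of the row.

The product `CC(C)(C)[C:9](=[O:3])[CH2:5][CH2:1][CH:4]=[CH2:7]` tells which bonds must change. C5-C1 forms between the two terminal methylene carbons, and O3-C7 breaks. C9-O3 rises to a double bond, giving the ketone next to the tert-butyl group, while C5-C9 drops to a single bond. In the allyl part, C7-C4 rises to a double bond and C4-C1 drops to a single bond, so that the terminal alkene of the product lies at C7. At the saddle point the reacting atoms form a ring of six atoms, and the optimised structure has the boat shape.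

The saddle point and the minima on both sides were optimised at B3LYP-D3(BJ)/def2-SVP; each of the other levels enters as a single point on those structures. How high is the barrier of this step, and what does each of the other levels do to the number? For the energies, the level is B3LYP-D3(BJ)/def2-SVP in the gas phase and the energies are given in electronic energy, unless something else is named; a barrier is counted from the reactant at its lowest located minimum.

The shifts come in the order of the level names, beginning with the other basis set: in electronic energy in the gas phase, the change from B3LYP-D3(BJ)/def2-SVP to B3LYP-D3(BJ)/6-31G(d)//B3LYP-D3(BJ)/def2-SVP lowers the barrier, counted from the reactant at its lowest located minimum, by 1.6 kcal/mol. Next, in electronic energy in the gas phase, the change from B3LYP-D3(BJ)/def2-SVP to PBE0-D3(BJ)/def2-TZVP//B3LYP-D3(BJ)/def2-SVP raises the barrier, counted from the reactant at its lowest located minimum, by 2.3 kcal/mol. For the third level, in electronic energy in the gas phase, the change from B3LYP-D3(BJ)/def2-SVP to ωB97M-V/def2-TZVP//B3LYP-D3(BJ)/def2-SVP raises the barrier, counted from the reactant at its lowest located minimum, by 6.4 kcal/mol. Finally, in electronic energy in the gas phase, the change from B3LYP-D3(BJ)/def2-SVP to ωB97X-D/def2-TZVP//B3LYP-D3(BJ)/def2-SVP raises the barrier, counted from the reactant at its lowest located minimum, by 5.8 kcal/mol.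

What, then, are the barriers themselves at these levels? For this boat saddle point, with the saddle point and the minima on both sides kept as optimised at B3LYP-D3(BJ)/def2-SVP, the barrier in electronic energy above the reactant at its lowest located minimum in the gas phase comes to 30.4 kcal/mol at B3LYP-D3(BJ)/def2-SVP, 28.9 kcal/mol at B3LYP-D3(BJ)/6-31G(d), 32.7 kcal/mol at PBE0-D3(BJ)/def2-TZVP, 36.8 kcal/mol at ωB97M-V/def2-TZVP and 36.3 kcal/mol at ωB97X-D/def2-TZVP.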